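In `COC(=O)[C:2]1=[C:9](c2cccc([N+](=O)[O-])c2)[CH2:8][N:7]=[N:4][CH2:6]1>>COC(=O)[C:2]([C:9](c1cccc([N+](=O)[O-])c1)=[CH2:8])=[CH2:6].[N:7]#[N:4]`, the bonds that have to break are C8-N7 and C6-N4. C8-C9 rises to a double bond, C2-C6 rises to a double bond, and C9-C2 drops to a single bond. N4-N7 goes from the double bond of the ring to the triple bond of `N#N`. The step drawn here, read from left to right, is a retro-Diels-Alder loss of dinitrogen from a 3,6-dihydropyridazine to a diene.

The left-hand structure, `COC(=O)[C:2]1=[C:9](c2cccc([N+](=O)[O-])c2)[CH2:8][N:7]=[N:4][CH2:6]1`, is a six-membered ring made up of C2, C9, C8, N7, N4 and C6. C2 and C9 share the carbon-carbon double bond of the ring; C2 bears the methyl ester group and C9 bears the nitrophenyl group. C6 and C8 are methylene carbons, and each is bonded to one of the two doubly bonded nitrogens, C6 to N4 and C8 to N7. C6 is also bonded to the ester-bearing C2 and C8 to the aryl-bearing C9, so the two bonds to nitrogen are different in the drawing. The ester and nitro groups appear nowhere among the bonds that change, and no hydrogen moves: C6 and C8 are methylene carbons on both sides of the arrow. The carbon skeleton leaves as `[CH2:6]=[C:2]([C:9](=[CH2:8])c1cccc([N+](=O)[O-])c1)C(=O)OC`, with double bonds at the two methylene ends and the ester and aryl groups on the inner carbons C2 and C9. One ring thus comes apart into two molecules.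

Four questions are open. How high is the barrier? Where along the path does the transition state lie? At which point is each of the two breaking bonds half changed? What is the energy difference between the two ends of the path?

For the path, what follows is electronic energy at B3LYP-D3(BJ)/def2-SVP in the gas phase wherever nothing else is named, with each barrier counted from the minimum at the reactant end of the path. Throughout, by bond order is meant the Wiberg bond order in the IAO basis.

The place to look at is the top of the energy profile, and the atoms to watch there are the methylene carbons and the nitrogens bonded to them. The transition state lies at 29% of the stretch of the path in which the bonds change. 29% into the stretch of the path in which the bonds change, the electronic energy at B3LYP-D3(BJ)/def2-SVP in the gas phase stands at 10.8 kcal/mol above the minimum at the reactant end of the path; C8-N7 is 1.92 Å long (bond order 0.52), C6-N4 is 1.77 Å long (0.61). In the calculation, the climb to this saddle point comes out as a 10.8 kcal/mol barrier in electronic energy above the minimum at the reactant end of the path at B3LYP-D3(BJ)/def2-SVP in the gas phase, and as a 13.3 kcal/mol barrier in electronic energy above the minimum at the reactant end of the path at ωB97M-V/def2-TZVP//B3LYP-D3(BJ)/def2-SVP in the gas phase. Judged by how far the bond changes have come, the transition state is central. The path runs in one stage.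

The two breaking bonds come next, each with its own halfway mark. C8-N7 is half changed at 32% of the stretch of the path in which the bonds change, and C6-N4 is half changed at 38% of that stretch.

Beyond the barrier, the things to read are again the two distances between the methylene carbons and the nitrogens, and the energy beside them. 96% into the stretch of the path in which the bonds change, the electronic energy at B3LYP-D3(BJ)/def2-SVP in the gas phase stands at 16.8 kcal/mol below the minimum at the reactant end of the path; C8-N7 is 2.54 Å long (bond order 0.05), C6-N4 is 2.48 Å long (0.06). The point at 96% of that stretch is not the path's end: its energy stands 15.3 kcal/mol above the minimum at the product end of the path. The step has a -32.1 kcal/mol reaction energy in electronic energy between the minima at the two ends of the path at B3LYP-D3(BJ)/def2-SVP in the gas phase. With the geometries unchanged, a better level, ωB97M-V/def2-TZVP, gives this step a reaction energy of -37.7 kcal/mol.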